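Question: how high is the barrier for the shift of the amide carbon from carbon to nitrogen in `[H]/[N:1]=[CH:9]/[C:2](=O)NC=C>>[H]/[C-:9]=[NH+:1]/[C:2](=O)NC=C`, and what does the transition state look like?

The forecaster could see the two drawn structures, the bonds that change, the level and the medium; it saw no energy, no length and no bond order. The drawings alone say this much. In `[H]/[N:1]=[CH:9]/[C:2](=O)NC=C` the carbonyl carbon C2 is bonded to the imine carbon C9, and C9 is doubly bonded to N1, which bears a hydrogen. In `[H]/[C-:9]=[NH+:1]/[C:2](=O)NC=C` the same C2 sits on N1, which now carries a formal positive charge, while C9 keeps its hydrogen and carries a formal negative charge. C2-N1 forms and C2-C9 breaks. The vinyl amide end of the molecule is drawn the same on both sides. The reacting atoms C2, C9 and N1 form a ring of three atoms at the transition state.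

The forecaster reasoned that the migrating carbon would have to bridge both ends of the carbon-nitrogen double bond. It reasoned that the acyl carbon would bring few electrons to such a bridge, and that the lone pair on the imine nitrogen would attack it only weakly. The vinyl amide group was expected to stay a spectator. The forecaster judged that a product with separated charges and an unsupported carbanion centre should lie high above the neutral imine. The forecaster inferred that the transition state should therefore look like the product, with the new bond to nitrogen close to made and the old bond to carbon stretched out. The barrier was expected to be the cost of reaching the product with an extra increment for the bridged ring on top.

Now the geometry of the saddle point. The optimised structure has C2-N1 at 1.56 Å at the transition state; the forecast of 1.60 Å for C2-N1 is 0.04 Å longer than the calculated value and counts as a hit. The other side of the triangle is C2-C9 at 1.71 Å, and the forecast of 1.95 Å for C2-C9 is 0.24 Å longer than the calculated value. For reference, the ends of the path show C2-C9 at 1.51 Å at the reactant end of the path and C2-N1 at 1.45 Å at the product end of the path. The vibration that carries the molecule over the top has a single imaginary frequency of 604i cm-1.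

For the height a convention is needed: what follows is electronic energy at ωB97M-V/def2-TZVP on geometries from B3LYP-D3(BJ)/def2-SVP in the gas phase wherever nothing else is named, with each barrier counted from the minimum at the reactant end of the path. The product lies at a reaction energy of 35.4 kcal/mol in electronic energy between the minima at the two ends of the path at ωB97M-V/def2-TZVP//B3LYP-D3(BJ)/def2-SVP in the gas phase. The climb to the saddle point comes out as a barrier in electronic energy above the minimum at the reactant end of the path at ωB97M-V/def2-TZVP//B3LYP-D3(BJ)/def2-SVP in the gas phase that comes to 71.7 kcal/mol. The blind forecast of 65.0 kcal/mol for the barrier in electronic energy above the minimum at the reactant end of the path at ωB97M-V/def2-TZVP//B3LYP-D3(BJ)/def2-SVP in the gas phase lies 6.7 kcal/mol under the calculated value.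

What remains is how far the two bonds have come at the top. One definition: by bond order is meant the Wiberg bond order in the IAO basis, by charge the IAO charge, at B3LYP-D3(BJ)/def2-SVP. In the calculation C2-N1 has made 70% of its change in bond order at the transition state, and C2-C9 has made 42% of its change in bond order. On average the two forming and breaking bonds stand at 56% of their change in bond order. On the position of the saddle point along the path, the blind forecast that the transition state would be late does not hold: the transition state is central.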